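In `CC(=O)[C:7]1=[CH:1][CH2:11][CH2:10][CH:8]=[C:13]1C.[CH2:6]=[CH2:3]>>CC(=O)[c:7]1[cH:1][cH:11][cH:10][cH:8][c:13]1C.[CH3:6][CH3:3]` the bonds to make are H11-C6 and H10-C3, and the bonds to break are H11-C11 and C10-H10. Both hydrogens come off neighbouring carbons of the six-membered ring of `CC(=O)[C:7]1=[CH:1][CH2:11][CH2:10][CH:8]=[C:13]1C`, C11 and C10, and they end up on the two carbons of `[CH2:6]=[CH2:3]`, C6 and C3. The ring carries an acetyl group on C7 and a methyl group on C13, and those two groups stay as drawn on both sides. In the starting ring C7-C1 and C8-C13 are drawn double and C11-C10 is drawn single. On the right-hand side the ring is the benzene ring of `CC(=O)[c:7]1[cH:1][cH:11][cH:10][cH:8][c:13]1C`, C11-C10 gains double-bond character, C6-C3 drops to a single bond, and `CC` is the second product.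

The step drawn here, read from left to right, is a transfer of two hydrogens from a dihydroarene to an alkene, drawn as one step.

Someone planning a reaction asks two plain things of a step like this. How high is the pass for handing over the two hydrogens? And how much does that figure differ with the method chosen? The saddle point and the minima on both sides were optimised at B3LYP-D3(BJ)/def2-SVP, and every other level here is a single point on those geometries. Energies are given in electronic energy at B3LYP-D3(BJ)/def2-SVP in the gas phase and a barrier is counted from the separated molecules, unless something else is named.

The figure to start from is a 22.9 kcal/mol barrier at B3LYP-D3(BJ)/def2-SVP in the gas phase, in electronic energy, above the separated molecules. For the step as a whole the calculation has a -43.4 kcal/mol reaction energy at B3LYP-D3(BJ)/def2-SVP in the gas phase, in electronic energy, between the separate, relaxed molecules of the two sides.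

Now the other levels, one functional after another, and within each functional one basis set after another. What comes out with a new functional on the basis set of the optimisation? The pass stands at a 19.6 kcal/mol barrier at PBE0-D3(BJ)/def2-SVP//B3LYP-D3(BJ)/def2-SVP in the gas phase, in electronic energy, above the separated molecules. The whole step comes with a -43.9 kcal/mol reaction energy at PBE0-D3(BJ)/def2-SVP//B3LYP-D3(BJ)/def2-SVP in the gas phase, in electronic energy, between the separate, relaxed molecules of the two sides. With B3LYP-D3(BJ)/def2-SVP as the reference, PBE0-D3(BJ)/def2-SVP//B3LYP-D3(BJ)/def2-SVP gives a barrier, counted from the separated molecules, that is 3.3 kcal/mol lower, in electronic energy in the gas phase.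

And that functional with its next basis set? Here the pass is a 22.8 kcal/mol barrier at PBE0-D3(BJ)/def2-TZVP//B3LYP-D3(BJ)/def2-SVP in the gas phase, in electronic energy, above the separated molecules. The step as a whole carries a -42.4 kcal/mol reaction energy at PBE0-D3(BJ)/def2-TZVP//B3LYP-D3(BJ)/def2-SVP in the gas phase, in electronic energy, between the separate, relaxed molecules of the two sides. With B3LYP-D3(BJ)/def2-SVP as the reference, PBE0-D3(BJ)/def2-TZVP//B3LYP-D3(BJ)/def2-SVP moves the barrier, counted from the separated molecules, by no more than 0.1 kcal/mol, in electronic energy in the gas phase: the two values count as about the same.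

What does a third functional say, taken with the first of its two basis sets? It brings a 30.2 kcal/mol barrier at M06-2X/6-31G(d)//B3LYP-D3(BJ)/def2-SVP in the gas phase, in electronic energy, above the separated molecules. For the whole step it brings a -42.8 kcal/mol reaction energy at M06-2X/6-31G(d)//B3LYP-D3(BJ)/def2-SVP in the gas phase, in electronic energy, between the separate, relaxed molecules of the two sides. With B3LYP-D3(BJ)/def2-SVP as the reference, M06-2X/6-31G(d)//B3LYP-D3(BJ)/def2-SVP gives a barrier, counted from the separated molecules, that is 7.3 kcal/mol higher, in electronic energy in the gas phase.

Its second basis set yields a 32.1 kcal/mol barrier at M06-2X/6-311+G(d,p)//B3LYP-D3(BJ)/def2-SVP in the gas phase, in electronic energy, above the separated molecules. The overall figure there is a -40.0 kcal/mol reaction energy at M06-2X/6-311+G(d,p)//B3LYP-D3(BJ)/def2-SVP in the gas phase, in electronic energy, between the separate, relaxed molecules of the two sides. With B3LYP-D3(BJ)/def2-SVP as the reference, M06-2X/6-311+G(d,p)//B3LYP-D3(BJ)/def2-SVP gives a barrier, counted from the separated molecules, that is 9.2 kcal/mol higher, in electronic energy in the gas phase.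

One more functional closes the round, and the pass comes out as a 31.4 kcal/mol barrier at ωB97X-D/def2-TZVP//B3LYP-D3(BJ)/def2-SVP in the gas phase, in electronic energy, above the separated molecules. Its figure for the whole step is a -40.7 kcal/mol reaction energy at ωB97X-D/def2-TZVP//B3LYP-D3(BJ)/def2-SVP in the gas phase, in electronic energy, between the separate, relaxed molecules of the two sides. With B3LYP-D3(BJ)/def2-SVP as the reference, ωB97X-D/def2-TZVP//B3LYP-D3(BJ)/def2-SVP gives a barrier, counted from the separated molecules, that is 8.5 kcal/mol higher, in electronic energy in the gas phase.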